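The forecaster's first thought on seeing these structures was about charge, and you should look for it too: `c12[nH]c(c(c1ccc(C)c2)[C@H]([N:9](CCC[CH2:7][Br:5])Cc1ccccc1)c1c(Cl)cccc1)C>>c1(C[N+:9]2(CCC[CH2:7]2)[C@H](c2ccccc2Cl)c2c3c([nH]c2C)cc(C)cc3)ccccc1.[Br-:5]`. What do you see? On the left nothing carries a formal charge. On the right N9 is positive and bromide stands apart as an anion. What happens here is a displacement of bromide by an amine of the same chain, which closes a ring. In the reactant, N9 bears three groups: a benzyl group, a chain of four carbons ending in C7, and a carbon that carries a chlorophenyl ring and an indole ring. Br5 is bonded to C7. You can read off that N9-C7 forms and C7-Br5 breaks. The product has a new five-membered ring.

What did the forecaster make of that charge? It reasoned that the barrier must pay for separating a cation from an anion in the gas phase. What might offset the cost? The forecaster judged that closing a five-membered ring should be easy. It thought bromide a good leaving group. The forecaster assumed the nitrogen to be fairly nucleophilic, but it expected the groups around that nitrogen to hinder the attack. The forecaster concluded that the barrier should be lower than for small amine and halide pairs.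

How would the bonds look at the transition state? The forecaster pictured a late one, since the ion pair should form late. It expected C7-Br5 to be stretched well beyond its normal length. The forecaster expected N9-C7 to be fairly advanced against its final length.

Now to the numbers. Both geometries and energies were taken from the neural network potential OrbMol v2. Read the energies with this in mind: barriers start from the minimum on the reactant side, as gas-phase electronic energy. What is the barrier? The calculation arrives at a barrier that comes to 25.6 kcal/mol. The blind forecast of 21.0 kcal/mol for the barrier came out 4.6 kcal/mol too low. And the products against the reactant? The step comes with a 2.4 kcal/mol reaction energy between the minima at either end, with the products together as an ion pair. The path was traced from a single initial conformer.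

Next, the picture at the transition state, where you have two bonds to read. Wiberg bond orders stem from GFN2-xTB. You find N9-C7 with a bond order of 0.31 in the transition structure, beside C7-Br5 with a bond order of 0.56. By these bond orders, the transition state lies earlier than the late one the forecaster pictured.

What about the lengths? Take C7-Br5, the bond that breaks. The optimised reactant has C7-Br5 at 1.95 Å at the start of the path, and the saddle point has C7-Br5 of length 2.48 Å at the saddle point. The guess of 2.60 Å for C7-Br5 ended up 0.12 Å too long. Then take N9-C7, the new bond. The product has N9-C7 of length 1.51 Å at the path's product end, and the saddle point has N9-C7 of length 2.07 Å at the saddle. The guess of 2.10 Å for N9-C7 lay 0.03 Å too long. The potential mimics ωB97M-V in def2-TZVPD. The uphill reaction energy belongs to the gas phase. A polar solvent stabilises the ammonium and bromide ions, and there such a ring closure runs downhill.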